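Which bonds change in `COC(=O)O[C:5]1=[CH:2][C@@:9](C)([C:8](C)=O)[CH:3]=[CH:4]1>>COC(=O)O[C:5]1=[CH:4][C@H:3]([C:8](C)=O)[C:9](C)=[CH:2]1`, and what does each reacting atom bear on either side? C9 is the saturated ring carbon of the reactant, and it bears a methyl group and an acetyl group, whose carbonyl carbon is C8. Its two ring neighbours are C2 and C3, each carrying one hydrogen. C2 is double-bonded to C5, which carries a methyl carbonate group through an oxygen atom, and C3 is double-bonded to C4, which carries one hydrogen.

As drawn, from left to right, this step is a [1,5]-sigmatropic shift of an acyl group around a cyclopentadiene ring.

The reactant is a five-membered carbon ring with two ring double bonds. Read round the ring, its atoms run C5, C2, C9, C3, C4 and back to C5, so the double bonds C5-C2 and C3-C4 are linked through the single bond C4-C5 on one side and through saturated C9 on the other. C9 is a stereocentre as drawn, with the methyl group, the acetyl group and the two ring branches on it.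

Two of the changes concern the acetyl group: C8-C9 breaks and C8-C3 forms. The ring bond that joins these two ring carbons stays a single bond. The other four changes lie in the ring: C3-C4 drops to a single bond, C5-C2 drops to a single bond, C9-C2 rises to a double bond and C4-C5 rises to a double bond. No bond of the methyl carbonate group changes, and C8 keeps its methyl group and its oxygen.

The product `COC(=O)O[C:5]1=[CH:4][C@H:3]([C:8](C)=O)[C:9](C)=[CH:2]1` is again a cyclopentadiene, with C3 as its saturated ring carbon: C3 now bears the acetyl group and its hydrogen and is the stereocentre as drawn, while C9, left with the methyl group, is a double-bond carbon.

B3LYP-D3(BJ)/def2-SVP for energies, geometries and harmonic frequencies alike, an ideal gas at 298.15 K and 1 atm; in this class one molecule passes through the saddle point, and barriers count from the reactant at its lowest located minimum. The Gibbs free energy of activation is the electronic barrier plus the changes in zero-point energy and thermal enthalpy, plus the entropy term, which is minus the temperature times the change in entropy. The barrier goes from 19.3 kcal/mol in electronic energy to 18.9 kcal/mol in free energy: by -0.4 kcal/mol. In the 145 reactions counted for this class the median correction is -0.6 kcal/mol, four in five from -1.4 kcal/mol to +0.1 kcal/mol; here it lies inside that range. Among these reactions a correction of -0.6 kcal/mol brought the electronic barrier to the one in free energy, within a margin of 0.8 kcal/mol, in at least four cases in five. 19.3 kcal/mol less 0.6 kcal/mol leaves 18.7 kcal/mol; computed: 18.9 kcal/mol; the gap, 0.2 kcal/mol, lies inside the margin.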